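The propyl member is drawn as `CCC[C:5]1=[C:9](C(F)(F)F)[C@H:3]2CC[C@@H:6]1[C:7]2=[O:2]>>CCC[C:5]1=[CH:6]CC[CH:3]=[C:9]1C(F)(F)F.[C-:7]#[O+:2]`, and the ethoxycarbonyl member as `CCOC(=O)[C:5]1=[C:9](C(F)(F)F)[C@H:3]2CC[C@@H:6]1[C:7]2=[O:2]>>CCOC(=O)[C:5]1=[CH:6]CC[CH:3]=[C:9]1C(F)(F)F.[C-:7]#[O+:2]`. Each of the two reactions drawn here, read from left to right, is a cheletropic loss of carbon monoxide from a cyclic ketone to a diene.

The propyl member and the ethoxycarbonyl member share one bridged skeleton: a bicyclic ketone with two bridgehead carbons, C3 and C6. Three bridges join these bridgeheads: the carbonyl carbon C7 with its oxygen O2, the two ring carbons C9 and C5 linked by a double bond, and a saturated bridge of two methylene groups. C9 carries a trifluoromethyl group in both members. The same bonds change in both reactions. Two bonds break, C3-C7 and C6-C7, and no bond forms between atoms that were apart. C3-C9 rises to a double bond, C5-C6 rises to a double bond, C7-O2 rises to a triple bond, and C9-C5 drops to a single bond. The one group that differs stands on C5: a propyl chain in the propyl member, an ethoxycarbonyl group in the ethoxycarbonyl member. C5 belongs to neither breaking bond. It is bonded to C6, one end of a breaking bond, and it is itself an end of C5-C6 and of C9-C5. Each reaction gives carbon monoxide, formed from C7 and O2, and a diene. That diene is a six-membered carbocycle with two conjugated double bonds, and it carries the trifluoromethyl group and the group that differs on neighbouring ring carbons.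

The numbers compared are electronic energies in the gas phase; the geometries come from B3LYP-D3(BJ)/def2-SVP for both levels; the zero of both barriers is the reactant at its lowest located minimum; no lower barrier is named where the two lie within 1.0 kcal/mol. At M06-2X/def2-TZVP the calculation gives 35.8 kcal/mol for the propyl member and 32.0 kcal/mol for the ethoxycarbonyl member, a gap of 3.8 kcal/mol with the ethoxycarbonyl member as the lower. At ωB97M-V/def2-TZVP one finds a barrier of 38.6 kcal/mol for the propyl member and of 35.0 kcal/mol for the ethoxycarbonyl member: the ethoxycarbonyl member has the lower one, by 3.6 kcal/mol. Set against M06-2X/def2-TZVP, ωB97M-V/def2-TZVP moves the propyl member's barrier by +2.8 kcal/mol and the ethoxycarbonyl member's by +3.0 kcal/mol; the gap, the ethoxycarbonyl member's barrier less the propyl member's, goes from -3.8 kcal/mol to -3.6 kcal/mol: a move of 0.2 kcal/mol. Taking the counted pairs of the class together, 320 pairs of 264 reactions, the same change of level moves a barrier by 2.4 kcal/mol in the median and a pair's gap by 0.2 kcal/mol, sizes without sign; eight of ten gaps move by 0.4 kcal/mol or less; the order that is called at M06-2X/def2-TZVP, in 144 pairs, stands at ωB97M-V/def2-TZVP in 123, is turned round in none and is too close to call in 21; this pair is among those counted. If a further pair of this class is in question, what the gap is at M06-2X/def2-TZVP serves as the estimate at ωB97M-V/def2-TZVP, and 0.4 kcal/mol is what eight of ten keep within; a barrier by itself moves by 2.4 kcal/mol in the median, at least twice as far as a gap (0.2 kcal/mol); how true either level is lies outside these numbers. This pair's own move of the gap, 0.2 kcal/mol, lies within the 0.4 kcal/mol of eight in ten; and the order stands: the lower barrier is the ethoxycarbonyl member's at M06-2X/def2-TZVP and at ωB97M-V/def2-TZVP.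

How often such an estimate holds was counted on some computed cases of the class; for further cases it may hold less often.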